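Which bonds have to be made and which have to be broken can be read from the atom labels in `C/[N+:2]([O-:6])=[CH:1]/C1CC1.O=C1OC[CH:9]=[CH:3]1>>C[N:2]1[O:6][C@@H:3]2C(=O)OC[C@@H:9]2[C@H:1]1C1CC1`. The step drawn here, read from left to right, is a 1,3-dipolar cycloaddition of a nitrone to an alkene. C1-C9 and O6-C3 are the two bonds to make. The molecule on the left is the nitrone: N2 bears a formal plus charge and a methyl group, O6 bears a formal minus charge, and C1, double-bonded to N2, carries one hydrogen and a cyclopropyl group. Its partner is a five-membered unsaturated lactone with its carbon-carbon double bond between C9 and C3. C3 stands next to the ring carbonyl carbon, and C9 stands next to the ring methylene, which is tied to the ring oxygen. Each of these two alkene carbons carries one hydrogen. In the product, C1-N2 drops to a single bond and C9-C3 drops to a single bond. The formal charges on N2 and O6 are gone. N2, O6, C3, C9 and C1 make up a new five-membered ring, fused to the lactone at C3 and C9. C1, C3 and C9 are stereocentres, each drawn with a defined configuration. All barriers rest on electronic energies from B3LYP-D3(BJ)/def2-SVP; barriers are heights above the separated molecules; no structure was relaxed in a solvent model: each such model acts on the gas-phase geometries as they are. This step has a barrier of 7.8 kcal/mol in the gas phase and one of 9.4 kcal/mol in a conductor-like polarizable continuum model of toluene; the shift with the change of medium is +1.6 kcal/mol. Looking at all 489 counted steps of this class, the median of the shifts is +1.6 kcal/mol, and +0.9 kcal/mol to +2.4 kcal/mol is the span of eight in ten; this step, itself counted, lies within that span. If a further step of this class is in question, the barrier in the gas phase plus 1.6 kcal/mol serves as the estimate of the one in the conductor-like model of toluene; the margin that goes with the estimate is 0.8 kcal/mol (so far does the span reach from its median); the margin is on the shift alone, not on how true the continuum model is. Put to this step, the rule gives 7.8 kcal/mol plus 1.6 kcal/mol, or 9.4 kcal/mol: to the tenth the barrier computed in the conductor-like model of toluene; with nothing added the gap would be 1.6 kcal/mol.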